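What have we got on the board today? Look at `[O:8]=[CH2:6].C#C[O:2][C:5]#C>>C#C[O:2][CH2:6][O:8][C:5]#C`, which I will call the first reaction, and at `[H]/[N:1]=[C:12](\C)[C:13]#[C:10]N.[CH4:4]>>C[C:12](=[C:13]=[C:10](N)[CH3:4])[NH2:1]`, the second reaction. You can read a great deal off these drawings with no calculation at all, and that is where we start.

Take the first reaction. On the left you see formaldehyde, `[O:8]=[CH2:6]`: a methylene carbon, C6, joined by a double bond to the oxygen O8. Beside it stands `C#C[O:2][C:5]#C`, an ether whose oxygen O2 carries an ethynyl group on each side. One of these ethynyl groups is attached through the labelled carbon C5. The other one stays on O2 from start to finish, and you can leave it aside.

Which bonds change? C6-O2 forms, O8-C5 forms, and O2-C5 breaks. C6-O8 drops to a single bond. Trace the atoms and you see that the ethynyl group on C5 has moved from O2 over to O8, and that O2 has taken up C6 in exchange. The reacting atoms O2, C5, O8 and C6 form a ring of four atoms at the transition state. What stands at the end is `C#C[O:2][CH2:6][O:8][C:5]#C`: the methylene carbon C6 now lies between the oxygens O2 and O8, and each of these oxygens bears an ethynyl group. C6 began with a double bond to oxygen and ends with two single bonds to oxygen.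

The level is ωB97M-V/def2-TZVP on geometries from B3LYP-D3(BJ)/def2-SVP in the gas phase throughout; each barrier is counted from the separated molecules. Temperature 298.15 K; zero-point and thermal terms from a frequency calculation at B3LYP-D3(BJ)/def2-SVP. The barrier of the first reaction, kind by kind, in kcal/mol: 58.2 (electronic energy), 58.6 (with zero-point energy), 58.0 (enthalpy), 68.6 (free energy, harmonic, 1 atm), 67.0 (free energy, low modes after Grimme, 1 M).

Now turn to the second reaction. The left of its drawing holds `[H]/[N:1]=[C:12](\C)[C:13]#[C:10]N`, a short chain with a group at each end. At one end stands an imine: the nitrogen N1 bears a hydrogen and is joined by a double bond to C12, and C12 also carries a methyl group. C12 is bound to C13, C13 is joined by a triple bond to C10, and C10 carries an amino group. Its partner is methane, `[CH4:4]`, with the carbon C4 and the named hydrogen H4.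

Look at what happens to methane. C4-H4 breaks, C4-C10 forms and N1-H4 forms, which means that the methane is split across the two ends of the stretch N1, C12, C13, C10. Along that stretch the bonds shift: C12-N1 drops to a single bond, C12-C13 rises to a double bond, and C10-C13 drops to a double bond. The reacting atoms N1, C12, C13, C10, C4 and H4 form a ring of six atoms at the transition state. The product is `C[C:12](=[C:13]=[C:10](N)[CH3:4])[NH2:1]`, an allene: C13 stands between double bonds to C12 and C10. C12 bears its methyl group and the amino group that N1 has become. C10 bears the amino group it carried from the start and a new methyl group built on C4. The imine and the triple bond have both disappeared from the drawing.

For the second reaction, in kcal/mol: 60.6 in electronic energy, 59.2 with zero-point energy, 58.2 as an enthalpy, 68.3 as a free energy (harmonic, 1 atm), 66.7 as a free energy (low modes after Grimme, 1 M). Moving the standard state from 1 atm to 1 M lowers both free-energy barriers by 1.9 kcal/mol at 298.15 K (RT ln 24.46): in each reaction two molecules become one saddle point. The low modes' treatment after Grimme moves the first reaction's barrier by +0.3 and the second's by +0.3 kcal/mol in the last step, apart from the standard state.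

Now put the two drawings next to each other. Each shows two bonds that form and one that breaks, and each closes a ring of reacting atoms, of four atoms in the first reaction and six in the second. The atoms at the changing bonds are another matter. In the first reaction you meet carbon and oxygen alone, and the bond that breaks joins oxygen to carbon. In the second reaction you meet carbon, nitrogen and hydrogen, and the bond that breaks joins carbon to hydrogen. The hydrogens of the first reaction sit on the methylene carbon and at the tips of the ethynyl groups, and each of them stays on its atom. Those of the second reaction sit on methane, on the methyl group and on the two nitrogens. Reading the two lists of changing bonds, you find that one or more of the bonds that form or break in the second reaction end at a hydrogen atom, in the first reaction none does; both start from two molecules and end as one; the two are paired because their electronic barriers lie within 5.0 kcal/mol, their heavy atoms within three, they share no molecule and are not of one class.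

The second reaction's barrier is the higher by 2.4 kcal/mol in electronic energy; in free energy (low modes after Grimme, 1 M) no more than 1.0 kcal/mol lies between the two. Zero-point energy changes the first reaction's barrier less the second's by +1.8, the step to enthalpy by +0.4, the step to free energy by +0.5 and the last step by 0.0 kcal/mol: +2.7 kcal/mol in all, from -2.4 kcal/mol in electronic energy to +0.3 kcal/mol in free energy (low modes after Grimme, 1 M); a plus raises the first reaction's barrier against the second's. The largest of the four parts is that of zero-point energy; in 57 of every 100 pairs of this kind (a hydrogen at the changing bonds in one reaction alone; both from two molecules to one) chosen as this one is, computed alike, in which one step leads at all, the same step leads. Zero-point energy shifts the second reaction's barrier by -1.4 and the first reaction's by +0.4 kcal/mol; the lower of the two steps is the second reaction's.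

C4-H4, the bond that breaks, sits in the methane of the drawing, while every other hydrogen of methane stays on C4.

As drawn, the first reaction starts with four bonds to hydrogen, the second with ten. The first reaction has four modes above 2,500 cm-1 in the two separate molecules and four at the saddle point; the second has ten and nine; in both the first count equals the number of bonds to hydrogen atoms; in the second reaction one bond to hydrogen breaks, C4-H4, and one such mode is missing at the saddle point; in the first reaction none breaks and none is missing. Of the two zero-point steps the modes above 2,500 cm-1 give +0.6 in the first reaction and -4.5 kcal/mol in the second, the lower in the second reaction; all other modes together give -0.2 in the first and +3.1 kcal/mol in the second. As in 67 of 100 pairs of this kind, the reaction with a hydrogen among the atoms whose bonds form or break has the lower zero-point step; this share is counted over all pairs of the kind, and asks only which zero-point step is the lower. The modes above 2,500 cm-1 are the stretches of the bonds to hydrogen; in the second reaction the hydrogen whose bond breaks has no such stretch at the saddle point, and that stretch's zero-point energy comes off the barrier; the modes above 2,500 cm-1 put 5.1 kcal/mol between the two zero-point steps, and all other modes together close 3.3 kcal/mol of that gap again.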